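I start with what is drawn: `C/[CH:16]=[CH:5]/C.O=[CH:7][NH:13]O>>C[CH:16]([CH:5](C)[CH:7]=O)[NH:13]O` for the first reaction, then `[CH2:11]([CH:9]=[C:15]=[NH:2])[NH2:12].[H]/[N:8]=[N:10]/N>>[H]/[N:2]=[C:15]([N:10](N)[NH2:8])/[CH:9]=[CH:11]\[NH2:12]` for the second reaction.

I take the first reaction now. What goes in? A four-carbon chain with a double bond in its middle, between C16 and C5. Each of those two carbons carries a methyl group and a hydrogen. Beside that chain stands a small molecule built on C7 and N13. C7 carries a double-bonded oxygen and a hydrogen. N13 carries a hydroxyl group and a hydrogen. C7 and N13 are joined by a single bond, so this is a formyl group on a nitrogen.

Now the changes. C5-C7 forms. C16-N13 forms. N13-C7 breaks. C5-C16 drops to a single bond. So the formyl group ends on C5, and the nitrogen with its hydroxyl group ends on C16. I read the product off that. C5 carries its methyl group, its hydrogen and an aldehyde group built on C7. C16 carries its methyl group, its hydrogen and N13, which still holds its hydroxyl group. C5 and C16 stay joined, now by a single bond. Every atom that goes in stands in the product. What is new at the end? An aldehyde group on a carbon chain, and a link from carbon to nitrogen on the neighbouring carbon. The reacting atoms are C5, C7, N13 and C16. At the saddle point they form a ring of four atoms, running from C5 to C7, to N13, to C16 and back to C5.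

All barriers here stand at ωB97M-V/def2-TZVP on geometries from B3LYP-D3(BJ)/def2-SVP in the gas phase; each barrier is counted from the separated molecules. Zero-point and thermal terms come from a frequency calculation at B3LYP-D3(BJ)/def2-SVP, at 298.15 K. The first reaction's barrier in kcal/mol: electronic energy 42.9; with zero-point energy 44.8; enthalpy 43.6; free energy (harmonic, 1 atm) 57.6; free energy (low modes after Grimme, 1 M) 55.7.

Now the second reaction. Going in is a chain of five heavy atoms: N2, C15, C9, C11, N12. C15 has a double bond to N2 and a double bond to C9. N2 carries a hydrogen, and so does C9. C11 is a saturated carbon: it carries H11, a further hydrogen and the amino group N12. Beside that chain stands a row of three nitrogens. N8 carries a hydrogen and has a double bond to N10. N10 carries an amino group by a single bond.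

I go through the changes one by one. N8-H11 forms. N10-C15 forms. C11-H11 breaks. So H11 ends on N8, and the row of nitrogens hangs from C15 by N10. C9-C11 rises to a double bond. C15-C9 drops to a single bond. N10-N8 drops to a single bond. As drawn, N2 stays double bonded to C15 and N12 stays single bonded to C11. I read the product off that too. C15 carries N2, C9 and N10. C9 and C11 are joined by a double bond, with the amino group N12 on C11. N10 carries its amino group and N8, and N8 now holds the former H11 beside its own hydrogen. What is there at the end that was absent at the start is a link from C15 to the row of nitrogens, and an amino group on a double bond. At the saddle point six of the eight named atoms form a ring, and a bond that changes only in its computed order lies outside it.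

For the second reaction, in kcal/mol: 39.6 in electronic energy, 38.6 with zero-point energy, 37.8 as an enthalpy, 51.2 as a free energy (harmonic, 1 atm), 49.3 as a free energy (low modes after Grimme, 1 M). From 1 atm to 1 M both free-energy barriers fall by 1.9 kcal/mol at 298.15 K (RT ln 24.46): in each reaction two molecules become one saddle point. What is left of the last step once the standard state is set aside, about +0.1 in the first reaction and about 0.0 kcal/mol in the second, is the low modes' treatment after Grimme.

Back to the drawings, both of them. Every molecule in them is open-chain. In each reaction two bonds form and one breaks. The bond that breaks in the first reaction joins carbon to nitrogen; in the second reaction it joins carbon to hydrogen. The new bonds are of other kinds too: carbon to carbon and carbon to nitrogen in the first reaction, nitrogen to hydrogen and nitrogen to carbon in the second reaction. The first reaction's drawing holds oxygen and methyl groups, while the second reaction's drawing holds amino groups and a row of nitrogens. Setting the two drawings side by side, I note that in the second reaction a hydrogen is among the atoms whose bonds form or break, in the first reaction none is; both start from two molecules and end as one; the two are paired because their electronic barriers lie within 5.0 kcal/mol, their heavy atoms within three, they share no molecule and are not of one class.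

In electronic energy the first reaction's barrier is the higher by 3.3 kcal/mol, in free energy (low modes after Grimme, 1 M) by 6.4 kcal/mol: the gap has grown by 3.1 kcal/mol. Step by step, the first reaction's barrier less the second's changes by +2.9 with zero-point energy, by -0.4 on the way to enthalpy, by +0.6 on the way to free energy and by 0.0 kcal/mol in the last step; a plus raises the first reaction's barrier against the second's. No other step moves the gap as far as zero-point energy does; in 57 of every 100 pairs of this kind (a hydrogen at the changing bonds in one reaction alone; both from two molecules to one) chosen as this one is, computed alike, in which one step leads at all, the same step leads. Adding zero-point energy moves the second reaction's barrier by -1.0 and the first reaction's by +1.9 kcal/mol: the second reaction's step is the lower.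

In the second reaction the bond that breaks is C11-H11, and it sits on the carbon between C9 and the amino group N12.

As drawn, the first reaction starts with eleven bonds to hydrogen, the second with nine. The first reaction has eleven modes above 2,500 cm-1 in the two separate molecules and eleven at the saddle point; the second has nine and eight; in both the first count equals the number of bonds to hydrogen atoms; the second reaction has one such mode fewer at its saddle point and one bond to hydrogen that breaks, C11-H11; the first reaction has none fewer and none that breaks. The modes above 2,500 cm-1 move the first reaction's barrier by -0.6 and the second's by -4.3 kcal/mol: the second reaction's part is the lower; all other modes together move the first's by +2.5 and the second's by +3.3 kcal/mol. The zero-point step is the lower where a hydrogen is among the atoms whose bonds form or break, as in 67 of 100 pairs of this kind; here every pair of the kind is counted, whichever step leads, and only the two zero-point steps are compared. In the second reaction one stretch of a bond to hydrogen, a mode above 2,500 cm-1, is there in the two separate molecules and not at the saddle point: that of the bond that breaks; its zero-point energy comes off the barrier; all other modes together close again 0.8 kcal/mol of the gap of 3.7 kcal/mol that the modes above 2,500 cm-1 put between the two zero-point steps.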